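Which bonds have to be made and broken in `COC(=O)[C:3](/[CH:1]=[N:2]/c1cccc(Cl)c1)=[N+:6]=[N-:4]>>COC(=O)[c:3]1[cH:1][n:2](-c2cccc(Cl)c2)[n:4][n:6]1`? N2-N4 is the one new bond, and no bond of the drawing comes apart.

As drawn, from left to right, this step is a ring closure of an alpha-diazoimine to a 1,2,3-triazole.

What is the molecule on the left? It is an open chain with two nitrogen ends available to each other. C3 is the diazo carbon, drawn with a double bond to N6. N4 is the terminal nitrogen of the diazo group, also joined to N6 by a double bond. The drawing places a formal positive charge on N6 and a formal negative charge on N4. N2-C1 is the imine double bond, and a single bond links C1 to C3.

What is the molecule on the right? It is a five-membered ring of two carbons and three nitrogens, with no formal charge on any atom. Going round it, the sequence is C3, C1, N2, N4, N6, and back to C3.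

Where do the drawn bonds differ, beyond the new one? Written with localised bonds, N2-C1 drops to a single bond and C1-C3 rises to a double bond. The link from C3 to N6 is drawn single on the right.

What sits at the reacting atoms? N2 carries a phenyl ring with a chlorine meta to that nitrogen. C3 carries the methyl ester. C1 carries one hydrogen. N4 and N6 bear no substituent.

Energies, geometries and harmonic frequencies alike come from B3LYP-D3(BJ)/def2-SVP, gas phase; the class is one in which one molecule becomes another; each reaction energy is the difference between the reactant and the product, each at its lowest located minimum: what the product side has, less what the reactant side has. The correction of this step is +1.9 kcal/mol: its reaction energy is -13.1 kcal/mol in electronic energy and -11.2 kcal/mol with zero-point energy. Zero-point energy is what vibrations hold even at absolute zero; as many molecules leave as entered, and what changes is how stiff the vibrations are. Taking every class together, over 14,077 computed steps in which one molecule becomes another, none larger than 26 non-hydrogen atoms, the corrections have their median at 0.0 kcal/mol; -0.9 kcal/mol to +1.8 kcal/mol holds four in five; without a class to go by, the estimate is the electronic reaction energy itself, give or take 1.8 kcal/mol. Narrowed to this class (92 counted steps) the median correction is +2.1 kcal/mol and four in five fall between +1.8 kcal/mol and +2.5 kcal/mol; this step lies inside that range. The class's rule gives a further step's reaction energy with zero-point energy as its electronic reaction energy plus 2.1 kcal/mol, give or take 0.4 kcal/mol, that range's farthest reach from its median; such a margin covers the correction alone and says nothing of how accurate either reaction energy is. On this step the coarser rule adds nothing: -13.1 kcal/mol against -11.2 kcal/mol computed, 1.9 kcal/mol apart, outside the coarser rule's margin of 1.8 kcal/mol. By the class's median, -13.1 kcal/mol plus 2.1 kcal/mol, the estimate for this step is -11.0 kcal/mol: a gap of 0.2 kcal/mol to the computed -11.2 kcal/mol, inside the class's margin of 0.4 kcal/mol; on this step the class's rule is the closer of the two.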